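The bonds to be made and broken are named by the atom labels of this scheme: `O=c1o[cH:1][cH:7][cH:4][c:9]1F.FC(F)(F)c1ccc([C:8]#[CH:2])cc1>>O=C1O[C@@H:1]2[CH:7]=[CH:4][C@@:9]1(F)[C:8](c1ccc(C(F)(F)F)cc1)=[CH:2]2`. The step drawn here, read from left to right, is a Diels-Alder reaction of a 2-pyrone with an alkyne. C9-C8 and C1-C2 are the two bonds to make; nothing has to be broken outright, and the remaining bond changes are changes of order.

The pyrone is a six-membered ring of five carbons and one oxygen. The ring oxygen is bonded to C1 on one side and to a carbonyl carbon on the other. From C1 the ring runs through C7 and C4 to C9, and C9 closes back to the carbonyl carbon. C1, C7 and C4 each bear one hydrogen, and C9 bears a fluorine. Drawn with alternating bonds, the ring has double bonds at C7-C1 and C9-C4 and a single bond at C4-C7.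

The alkyne has a triple bond at C8-C2. C2 bears a hydrogen. C8 bears a benzene ring, and that ring carries a trifluoromethyl group para to the alkyne.

The fluorine-bearing C9 pairs with the aryl-bearing C8, and C1, next to the ring oxygen, pairs with the hydrogen-bearing C2. C7-C1 drops to a single bond, C9-C4 drops to a single bond, C4-C7 rises to a double bond, and C8-C2 goes from a triple bond to a double bond.

The product is bicyclic, with a new six-membered carbon ring of C1, C7, C4, C9, C8 and C2. The lactone unit of ring oxygen and carbonyl carbon spans the bridgeheads C1 and C9. C1 now bears the ring oxygen, a hydrogen, C7 and C2; C9 bears the fluorine, the carbonyl carbon, C4 and C8.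

Both barriers count from the separated molecules, at B3LYP-D3(BJ)/def2-SVP in the gas phase, with geometries and harmonic frequencies of that level; in this class two molecules meet at the saddle point. Vibrations keep half a quantum each even at absolute zero: the zero-point energy; its change on the way to the saddle point goes into the barrier. 14.1 kcal/mol in electronic energy, 14.6 kcal/mol with zero-point energy: a correction of +0.5 kcal/mol. 157 reactions counted for the class: a median correction of +0.7 kcal/mol, four in five between +0.5 kcal/mol and +1.0 kcal/mol. Among these reactions a correction of +0.7 kcal/mol brought the electronic barrier to the one with zero-point energy, within a margin of 0.3 kcal/mol, in at least four cases in five. This reaction's own sum, 14.8 kcal/mol, misses the computed 14.6 kcal/mol by 0.2 kcal/mol: inside the margin.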